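`N#Cc1cccc([C:5]([C:6]2=[C:1]([CH3:3])CCC2)=[O:2])c1`

Notes to self on this step. Start with what is drawn. C5 is a ketone carbon: it carries O2, a benzene ring with a cyano group meta to the ketone, and C6. C6 is double-bonded to C1, and C1 carries the methyl carbon C3, which holds H3. The alkene lies in a five-membered carbon ring. The reaction as drawn: `N#Cc1cccc([C:5]([C:6]2=[C:1]([CH3:3])CCC2)=[O:2])c1>>N#Cc1cccc(/[C:5](=[C:6]2\CCC[C:1]2=[CH2:3])[OH:2])c1`.

Reading across the arrow, H3-C3 breaks and H3-O2 forms. C3-C1 rises to a double bond and C6-C5 rises to a double bond, while C1-C6 drops to a single bond and C5-O2 drops to a single bond.

The step drawn here, read from left to right, is a [1,5] sigmatropic shift of hydrogen from a methyl group, cis to the carbonyl group, to the oxygen of an enone or enal, giving a dienol.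

The forecaster reasoned that this shift demands a distorted cyclic transition state. It reasoned that the strong new bond to oxygen would help a little, and it thought that conjugation of the ketone with the cyanophenyl ring would raise the cost of disrupting the carbonyl. The forecaster inferred a barrier from these two effects. To the forecaster, trading a carbonyl for an enol should cost energy. It thought that conjugation in the dienol would recover a little of that, and it thought that the exocyclic methylene would be less stable than the tetrasubstituted ring alkene. The forecaster expected the step to end endothermic.

Now the energies. Here the level is ωB97M-V/def2-TZVP//B3LYP-D3(BJ)/def2-SVP in the gas phase, energies are told in electronic energy and a barrier is measured from the reactant at its lowest located minimum, save where something else is named. The climb to the saddle point comes out as a barrier of 32.6 kcal/mol at ωB97M-V/def2-TZVP//B3LYP-D3(BJ)/def2-SVP in the gas phase, in electronic energy, above the reactant at its lowest located minimum. The blind forecast of 40.0 kcal/mol for the barrier in electronic energy above the reactant at its lowest located minimum at ωB97M-V/def2-TZVP//B3LYP-D3(BJ)/def2-SVP in the gas phase was 7.4 kcal/mol too high.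

Same saddle point, other starting point: the end of the path itself. That count gives a barrier of 31.3 kcal/mol at ωB97M-V/def2-TZVP//B3LYP-D3(BJ)/def2-SVP in the gas phase, in electronic energy, above the minimum at the reactant end of the path.

Next the method, with the geometries kept. The barrier in electronic energy above the reactant at its lowest located minimum in the gas phase, always with the saddle point and the minima on both sides as optimised at B3LYP-D3(BJ)/def2-SVP, comes to 28.7 kcal/mol at B3LYP-D3(BJ)/def2-SVP, 33.4 kcal/mol at ωB97X-D/6-311+G(d,p), 31.4 kcal/mol at ωB97X-D/def2-SVP, 33.0 kcal/mol at ωB97X-D/def2-TZVP and 32.6 kcal/mol at ωB97M-V/def2-TZVP. The shifts against the geometry's own level are worth writing down one at a time. From B3LYP-D3(BJ)/def2-SVP to ωB97X-D/def2-SVP//B3LYP-D3(BJ)/def2-SVP the barrier, counted from the reactant at its lowest located minimum, rises by 2.7 kcal/mol; both barriers are in electronic energy in the gas phase. Next, from B3LYP-D3(BJ)/def2-SVP to ωB97X-D/def2-TZVP//B3LYP-D3(BJ)/def2-SVP the barrier, counted from the reactant at its lowest located minimum, rises by 4.3 kcal/mol; both barriers are in electronic energy in the gas phase. And from B3LYP-D3(BJ)/def2-SVP to ωB97X-D/6-311+G(d,p)//B3LYP-D3(BJ)/def2-SVP the barrier, counted from the reactant at its lowest located minimum, rises by 4.7 kcal/mol; both barriers are in electronic energy in the gas phase.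

Last, where the step leads. The path ends with a 12.6 kcal/mol reaction energy at ωB97M-V/def2-TZVP//B3LYP-D3(BJ)/def2-SVP in the gas phase, in electronic energy, between the minima at the two ends of the path. The same path carries a 12.2 kcal/mol reaction energy at B3LYP-D3(BJ)/def2-SVP in the gas phase, in electronic energy, between the minima at the two ends of the path. The step also has a 13.0 kcal/mol reaction energy at ωB97M-V/def2-TZVP//B3LYP-D3(BJ)/def2-SVP in the gas phase, in electronic energy, between the reactant and the product, each at its lowest located minimum. The blind forecast of 11.0 kcal/mol for the reaction energy in electronic energy between the reactant and the product, each at its lowest located minimum at ωB97M-V/def2-TZVP//B3LYP-D3(BJ)/def2-SVP in the gas phase was 2.0 kcal/mol too low, which counts as a hit.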